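`C/[N:6]=[N+:5](\C)[N-:9]c1ccccc1.FC(F)(F)[C:1]#[CH:3]>>C[N:6]1[N:5](C)[N:9](c2ccccc2)[C:1](C(F)(F)F)=[CH:3]1`

`CCOC(=O)[N-:9]/[N+:5](C)=[N:6]/C.FC(F)(F)[C:1]#[CH:3]>>CCOC(=O)[N:9]1[N:5](C)[N:6](C)[CH:3]=[C:1]1C(F)(F)F`

The two reactions shown share their class: either one, taken from left to right as drawn, is a 1,3-dipolar cycloaddition of an azimine to an alkyne.

The alkyne on the left-hand side is one and the same in the phenyl member and the ethoxycarbonyl member: a terminal alkyne, with a hydrogen on C3 and the trifluoromethyl group on C1. The other molecule on the left-hand side is, in both members, an open chain of three nitrogens, N6, N5 and N9, with a methyl group on N6 and another on N5. N6 is double-bonded to N5, N5 carries a formal plus charge and N9 a formal minus charge.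

On the right-hand side each member has one molecule, a ring of five atoms running N6, N5, N9, C1, C3 and back to N6, with no formal charges. Two bonds form: N6-C3 and N9-C1. No bond breaks outright. N6-N5 drops to a single bond, and C3-C1, a triple bond on the left-hand side, is a double bond in the ring.

The one group that differs stands on N9: a phenyl ring, attached through a ring carbon, in the phenyl member, and an ethoxycarbonyl group, attached through its carbonyl carbon, in the ethoxycarbonyl member. On the left-hand side that group sits directly on the negatively charged end of the chain. On the right-hand side it sits on the same atom, now a ring atom and one end of the new bond N9-C1.

Lower means further towards the negative; at 1.0 kcal/mol or less apart, two reaction energies are too close to call; the same structures, optimised at B3LYP-D3(BJ)/def2-SVP, are used for both kinds of energy, and the harmonic frequencies come from that level; a reaction energy is, for both members, the difference between the separate, relaxed molecules of the two sides, left-hand side subtracted from right-hand side; what is compared throughout is the reaction energy at B3LYP-D3(BJ)/def2-SVP in the gas phase; each free energy is that of ideal gases at 1 atm and 298.15 K; both reactions join two molecules into one; the entropy lost with the free motion of two molecules enters only the free energy, with a plus sign.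

In electronic energy the phenyl member shows a reaction energy of -70.8 kcal/mol, the ethoxycarbonyl member one of -68.0 kcal/mol, so that the phenyl member lies 2.8 kcal/mol lower.

Taken in free energy, the reaction energy is -53.7 kcal/mol in the phenyl member's case and -51.4 kcal/mol in the ethoxycarbonyl member's, so that the phenyl member lies 2.3 kcal/mol lower.

Run the ethoxycarbonyl member's reaction forwards and the phenyl member's backwards, on paper: the energy of that exchange is the ethoxycarbonyl member's reaction energy less the phenyl member's.

The shifts from electronic energy to free energy are +17.1 kcal/mol (the phenyl member) and +16.6 kcal/mol (the ethoxycarbonyl member); with its sign, the difference is +2.8 kcal/mol before and +2.3 kcal/mol after the change, 0.5 kcal/mol apart.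

For this class the count runs over 570 pairs, which draw on 377 reactions: this change of the kind of energy shifts a reaction energy by 17.1 kcal/mol and the difference within a pair by 0.7 kcal/mol, median sizes; in eight pairs out of ten the difference changes by at most 1.3 kcal/mol; ranking is possible in electronic energy for 447 pairs: in free energy the ranking comes out the same in 418, opposite in 1, too close to call in 28; this pair was itself counted.

In the case of one more pair from this class, estimate the difference in free energy by the one in electronic energy; eight times out of ten the two lie within 1.3 kcal/mol; the lower member stays the lower in 418 of 447 pairs that can be ranked; single reaction energies are shifted at least twice as much, 17.1 kcal/mol against 0.7 kcal/mol in the median; whether the harmonic treatment is right in itself, these counts do not say.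

Held against that rule, this pair's difference changes by 0.5 kcal/mol, within the rule's 1.3 kcal/mol; the ranking is the same both times: the phenyl member lies lower in electronic energy and in free energy.

How often such an estimate holds was counted on some computed cases of the class; for further cases it may hold less often.

With the geometries unchanged, a better level, ωB97M-V/def2-TZVP, gives electronic reaction energies of -69.7 kcal/mol for the phenyl member and -65.9 kcal/mol for the ethoxycarbonyl member.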